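`COC(=O)[CH:7]=[N+:2]=[N-:3].C[C:1]#[C:5]c1ncco1`

The two reactions differ in one group, the substituent on C7 of the diazo compound: methoxycarbonyl in `COC(=O)C=[N+]=[N-]` and methyl in `CC=[N+]=[N-]`. Both meet the same alkyne, `C[C:1]#[C:5]c1ncco1`, with its triple bond between C1 and C5, a methyl group on C1 and an oxazole ring on C5. The reaction of the methoxycarbonyl member, with its labels, is `COC(=O)[CH:7]=[N+:2]=[N-:3].C[C:1]#[C:5]c1ncco1>>COC(=O)[C@@H:7]1[N:2]=[N:3][C:5](c2ncco2)=[C:1]1C`, and the methyl member is drawn alike with the group on C7 exchanged. Two bonds form, C7-C1 and N3-C5, and the atoms C7, N2, N3, C5 and C1 close a five-membered ring. The varied group sits directly on C7, an atom that gains a bond in this step. From C7, the atom N3 lies two bonds away, through N2.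

How high is the barrier with each group, what do the two transition states look like, and where does each step end? What follows is electronic energy at ωB97M-V/def2-TZVP on geometries from B3LYP-D3(BJ)/def2-SVP in the gas phase, with each barrier counted from the complex of the two partners, wherever nothing else is named. In the calculation, from the methyl member to the methoxycarbonyl member the barrier in electronic energy above the complex of the two partners at ωB97M-V/def2-TZVP//B3LYP-D3(BJ)/def2-SVP in the gas phase goes up by 8.1 kcal/mol, from 19.4 kcal/mol to 27.5 kcal/mol. For comparison, the methyl member has an 18.5 kcal/mol barrier in electronic energy above the complex of the two partners at B3LYP-D3(BJ)/def2-SVP in the gas phase for the methyl member. The methoxycarbonyl member comes to a 26.4 kcal/mol barrier in electronic energy above the complex of the two partners at B3LYP-D3(BJ)/def2-SVP in the gas phase for the methoxycarbonyl member.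

The transition state of each member can now be read bond by bond. The group stands on C7. The bond to look at next is C7-C1, the new bond at that atom. What length does it have in the optimised structures? C7-C1 at the transition state of the methoxycarbonyl member, 2.25 Å, is longer than that bond at the transition state of the methyl member, 2.21 Å. The other new bond, N3-C5, joins the terminal nitrogen to the alkyne carbon that bears the oxazole ring. In the optimised structures, N3-C5 at the transition state of the methoxycarbonyl member, 2.27 Å, is shorter than that bond at the transition state of the methyl member, 2.44 Å.

Lengths give one view of the saddle point; for the bonding, bond orders are Wiberg bond orders in the IAO basis, at B3LYP-D3(BJ)/def2-SVP. How far have the two new bonds come? The mean share of their change in bond order that the two forming bonds have made at the transition state of the methyl member, 25%, and that at the transition state of the methoxycarbonyl member, 28%, are about the same. As for the position along the path, the transition state is early in both members. How evenly do the two new bonds change? The synchronicity at the transition state of the methoxycarbonyl member, 0.90, is larger than that at the transition state of the methyl member, 0.73.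

The step ends in the ring drawn as `COC(=O)[C@@H]1N=NC(c2ncco2)=C1C` for the methoxycarbonyl member and `CC1=C(c2ncco2)N=N[C@H]1C` for the methyl member. For these two products, the reaction energy in electronic energy between the minima at the two ends of the path at ωB97M-V/def2-TZVP//B3LYP-D3(BJ)/def2-SVP in the gas phase for the methyl member, -55.8 kcal/mol, is lower than that for the methoxycarbonyl member, -41.5 kcal/mol.

Which distance at the transition state goes along with the barrier in this pair?

In this pair the lower barrier in electronic energy above the complex of the two partners at ωB97M-V/def2-TZVP//B3LYP-D3(BJ)/def2-SVP in the gas phase goes with the longer N3-C5 distance at the transition state.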